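Which bonds have to be made and broken, label by label, in `CC(C)[C@:8]1(C)[O:6][O:5][O:1][CH2:7]1>>[O:1]=[CH2:7].CC(C)/[C:8](C)=[O+:6]/[O-:5]`? As drawn, from left to right, this step is a cycloreversion of a primary ozonide to a carbonyl oxide and a carbonyl compound. Read the five-membered ring of the reactant from C8 and you meet O6, O5, O1 and C7: two carbons and three oxygens in a row. What breaks? You lose C8-C7, the one carbon-carbon bond of the ring, and O5-O1, an oxygen-oxygen bond. C8-O6 rises to a double bond, and O1-C7 rises to a double bond. Where do the atoms end up? O1 and C7 become formaldehyde, while C8, O6 and O5 become the carbonyl oxide, drawn with a formal positive charge on O6 and a formal negative charge on O5. And what sits at the reacting atoms? C8 is a stereocentre in the ring and carries a methyl group and an isopropyl group; C7 carries two hydrogens. A solvent model enters by single points alone, on the geometries optimised in the gas phase; all barriers rest on electronic energies from B3LYP-D3(BJ)/def2-SVP; each barrier stands above the reactant at its lowest located minimum. This step's barrier stands at 15.1 kcal/mol in the gas phase and at 12.0 kcal/mol in a conductor-like polarizable continuum model of acetonitrile; that makes a shift of -3.1 kcal/mol. In the class as counted, 32 steps, the shifts centre on a median of -3.1 kcal/mol, with eight of ten inside -3.6 kcal/mol to -2.4 kcal/mol; this step belongs to those counted and lies within that span. As for a further step of this class, its barrier in the gas phase less 3.1 kcal/mol stands for the one in the conductor-like model of acetonitrile; the margin that goes with the estimate is 0.7 kcal/mol, the span's greatest distance from the median; that margin is on the change of medium alone. Put to this step, the rule gives 15.1 kcal/mol less 3.1 kcal/mol, or 12.0 kcal/mol: to the tenth the barrier computed in the conductor-like model of acetonitrile; the barrier in the gas phase, left as it is, lies 3.1 kcal/mol from the value computed in the conductor-like model of acetonitrile.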